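How far can the median of a class stand in for one of its members? We put one case on the whiteboard and work through it slowly.

The reactant is `O=C1CC=CCN1`, with labels `O=[C:7]1C[CH:1]=[CH:8][CH2:5][NH:9]1`. We see a ring of six atoms: the nitrogen N9 is bonded to C7, which bears the doubly bonded oxygen, and on its other side to C5. C5 carries H5 and sits next to C8, which is drawn with a double bond to C1. The product is `O=C1CC=C[CH-][NH2+]1`, with labels `O=[C:7]1C[CH:1]=[CH:8][CH-:5][NH2+:9]1`. Reading from one drawing to the other, we find that the skeleton stays as it is and one hydrogen moves to the neighbouring atom. C5-H5 breaks. N9-H5 forms. In the product drawing C5 carries a formal negative charge and N9, now with two hydrogens, a formal positive one. H5 passes between two atoms that are themselves bonded, so the reacting atoms N9, C5 and H5 close a ring of three atoms at the transition state.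

What does it cost to move H5 this way, and what does the charge-separated product cost? Before we write an energy down, we fix the convention: what follows is electronic energy at ωB97M-V/def2-TZVP on geometries from B3LYP-D3(BJ)/def2-SVP in the gas phase wherever nothing else is named, with each barrier counted from the minimum at the reactant end of the path. For the climb, the calculation finds a barrier of 84.2 kcal/mol in electronic energy above the minimum at the reactant end of the path at ωB97M-V/def2-TZVP//B3LYP-D3(BJ)/def2-SVP in the gas phase. Across the whole step we get a reaction energy of 68.0 kcal/mol in electronic energy between the minima at the two ends of the path at ωB97M-V/def2-TZVP//B3LYP-D3(BJ)/def2-SVP in the gas phase. On where the saddle point lies along the path, this is a late transition state.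

Now we step back from this molecule and ask what a reader has in hand before the case itself is treated. To which class does it belong, and over which reactions are that class's numbers counted?

The class is defined by the bonds that form, break and change their bond order (N9-H5 forms, C5-H5 breaks, and C8-C5 and C7-N9 and C1-C8 change their bond order), by one reactant molecule and by the data set of Grambow, Pattanaik and Green, computed anew at B3LYP-D3(BJ)/def2-SVP; nothing else is shared by rule. The numbers of the class are counted over 52 of the reactions of this class from the data set of Grambow, Pattanaik and Green that we have computed anew, drawn by lot, each with a path of our own that joins its two ends.

The anchor comes as a median barrier of the class of 75.6 kcal/mol in electronic energy above the minimum at the reactant end of the path. Toward the bottom of the spread we note a 10th-percentile barrier of the class of 64.9 kcal/mol. For the energy of the step, the card has a median reaction energy of the class of 51.0 kcal/mol in electronic energy.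

How close does the card come to our molecule when our molecule is taken out of the count? For the barrier, the class card's estimate of 75.3 kcal/mol for the barrier in electronic energy above the minimum at the reactant end of the path at ωB97M-V/def2-TZVP//B3LYP-D3(BJ)/def2-SVP in the gas phase, made without this reaction, came out 8.9 kcal/mol too low. How well does such an estimate do across the counted reactions? The count yields a mean absolute error of 8.9 kcal/mol for the card's own estimate of the barrier in electronic energy (the median of the other members), each member left out in turn.

The two bonds to H5 remain. Where does the hydrogen sit at the saddle points of the class? For the breaking bond the card has a median C5-H5 length of 1.39 Å at the transition states of the class and a 90th-percentile C5-H5 length of 1.57 Å. For the forming bond it has a 90th-percentile N9-H5 length of 1.25 Å. For N9-H5 in our case, the class card's estimate of 1.18 Å for N9-H5 at the transition state, made without this reaction, came out 0.05 Å too long. For C5-H5, the class card's estimate of 1.39 Å for C5-H5 at the transition state, made without this reaction, came out 0.10 Å too short. The optimised saddle point of our own reaction shows 1.13 Å for N9-H5 and 1.49 Å for C5-H5 at the transition state.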